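`[H]/N=[C:8](/C[O-:4])[N+:9](C)(C)[CH3:2]`

Two bonds carry this rearrangement: C2-O4 forms and C2-N9 breaks. The reactant `[H]/N=[C:8](/C[O-:4])[N+:9](C)(C)[CH3:2]` holds both partners in one molecule. O4 is an alkoxide oxygen with a formal negative charge, joined through a methylene group to the imine carbon C8. The same C8 bears the ammonium nitrogen N9, which has a formal positive charge and three methyl groups, one of them C2. In the product `[H]/N=[C:8](/C[O:4][CH3:2])[N:9](C)C` the methyl carbon C2 stands on O4 as a methyl ether, N9 keeps two methyl groups as a neutral amine nitrogen, and both formal charges are gone. The whole change is written `[H]/N=[C:8](/C[O-:4])[N+:9](C)(C)[CH3:2]>>[H]/N=[C:8](/C[O:4][CH3:2])[N:9](C)C`.

The atoms that take part can be counted from the drawing. O4, the methylene carbon, C8, N9 and C2 close a ring when C2 is passed across, so the reacting atoms form a ring of five at the transition state.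

Several things are left open by the drawn structures. How high is the barrier for handing a methyl group from nitrogen to oxygen within such a ring? Where on the path does the transition state lie? Do the changes in the bonds come in one stage or in several? And where do the atoms stand once the transfer is close to complete?

Two conventions are needed for what comes next. On the energies, unless something else is named, an energy here is an electronic energy at B3LYP-D3(BJ)/def2-SVP in the gas phase, and a barrier is counted from the minimum at the reactant end of the path. On the description of bonding, the charges are IAO charges and the bond orders are of Wiberg's kind, in the IAO basis.

The question of stages is taken up at once: along the path the bonds change in one stage. As to the place of the saddle point, the transition state comes at 34% of the stretch of the path in which the bonds change, and judged by how far the bond changes have come, the transition state is central.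

The thing to look at there is the methyl carbon C2 between its two partners, with its distance and bond order to each. The calculation gives the following for the top of the profile: 34% into the stretch of the path in which the bonds change, the electronic energy at B3LYP-D3(BJ)/def2-SVP in the gas phase stands at 28.5 kcal/mol above the minimum at the reactant end of the path; C2-O4 is 2.15 Å long (bond order 0.40), C2-N9 is 2.00 Å long (0.49).

For the height of the climb the calculation gives a 28.5 kcal/mol barrier in electronic energy above the minimum at the reactant end of the path at B3LYP-D3(BJ)/def2-SVP in the gas phase. With single-point energies on the same geometries, the calculation gives a 31.8 kcal/mol barrier in electronic energy above the minimum at the reactant end of the path at ωB97M-V/def2-TZVP//B3LYP-D3(BJ)/def2-SVP in the gas phase.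

For each bond on its own the calculation locates a midpoint of its change. By this measure C2-N9 is half changed at 36% of the stretch of the path in which the bonds change, and C2-O4 is half changed at 45% of that stretch.

What remains is the product end of the stretch. There the quantities of interest are the contact still left between C2 and N9, the length of the ether bond at O4, and the position of the energy relative to the starting minimum. According to the calculation, 99% into the stretch of the path in which the bonds change, the electronic energy at B3LYP-D3(BJ)/def2-SVP in the gas phase stands at -18.4 kcal/mol above the minimum at the reactant end of the path; C2-O4 is 1.63 Å long (bond order 0.91), C2-N9 is 2.44 Å long (0.03).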